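I begin with the dipole, `O=C1CC[N+:8](=[CH2:7])[N-:6]1`. Its ring has five atoms. C7 is a methylene end, double-bonded to N8, and N8 bears the formal plus charge. N6 bears the formal minus charge and sits next to the ring carbonyl. Now the alkene partners: `C[CH:3]=[CH2:1]` in the methyl member and `CC(=O)O[CH:3]=[CH2:1]` in the acetoxy member. C1 is a bare methylene end in both. The group on C3 is the one thing that differs.

I write out the step for the methyl member: `O=C1CC[N+:8](=[CH2:7])[N-:6]1.C[CH:3]=[CH2:1]>>C[C@@H:3]1[CH2:7][N:8]2CCC(=O)[N:6]2[CH2:1]1`. Two bonds form, C7-C3 and N6-C1. As drawn, C7-N8 drops to a single bond and C3-C1 drops to a single bond. The products are `C[C@@H:3]1[CH2:7][N:8]2CCC(=O)[N:6]2[CH2:1]1` and `CC(=O)O[C@H:3]1[CH2:7][N:8]2CCC(=O)[N:6]2[CH2:1]1`. I fix the position of the change: it stands directly on C3, an atom that takes on a new bond.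

The forecaster reasoned that the acyl group on N6 pulled electron density out of the dipole. It reasoned that an electron-rich alkene would suit that dipole best. The forecaster expected the barrier to depend mainly on how far the group on C3 would raise the occupied pi level and steady positive character on C3. The forecaster thought the oxygen lone pair of the acetoxy group a stronger pi donor than the methyl group. The forecaster expected the acetoxy member to have the lower barrier, and it guessed a figure for the gap.

Unless something else is named, an energy here is an electronic energy at ωB97M-V/def2-TZVP on geometries from B3LYP-D3(BJ)/def2-SVP in the gas phase and a barrier is counted from the separated molecules. As to the direction, the blind forecast that the acetoxy member would have the lower barrier holds: the barrier in electronic energy above the separated molecules at ωB97M-V/def2-TZVP//B3LYP-D3(BJ)/def2-SVP in the gas phase for the acetoxy member, 10.4 kcal/mol, is lower than that for the methyl member, 12.6 kcal/mol. The blind forecast of 2.5 kcal/mol for the gap by which the acetoxy member would lie below the other, both barriers taken in electronic energy above the separated molecules at ωB97M-V/def2-TZVP//B3LYP-D3(BJ)/def2-SVP in the gas phase, came out 0.3 kcal/mol too large, which counts as a hit. I write the effect of the swap down plainly: the barrier in electronic energy above the separated molecules at ωB97M-V/def2-TZVP//B3LYP-D3(BJ)/def2-SVP in the gas phase of the acetoxy member lies 2.2 kcal/mol below that of the methyl member.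

Now I go to the saddle points. The calculation has an endo transition state for the methyl member and an endo one for the acetoxy member. The group stands on C3. The bond to ask about now is C7-C3, and then N6-C1. The methyl member shows 2.15 Å for C7-C3 and 2.25 Å for N6-C1 at the transition state of the methyl member. The acetoxy member shows 2.14 Å for C7-C3 and 2.22 Å for N6-C1 at the transition state of the acetoxy member.

I also want to know how far these bonds have come. By bond order is meant the Wiberg bond order in the IAO basis, at B3LYP-D3(BJ)/def2-SVP. The two members are about the same in the C7-C3 distance, the share of its change in bond order that C7-C3 has made and the share of its change in bond order that N6-C1 has made, all at the transition state. On the position along the path, the transition state is early in both members.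

I turn to where the step ends, with the ring closed: the reaction energy in electronic energy between the separate, relaxed molecules of the two sides at ωB97M-V/def2-TZVP//B3LYP-D3(BJ)/def2-SVP in the gas phase for the acetoxy member, -45.6 kcal/mol, is lower than that for the methyl member, -44.5 kcal/mol. A last look, at the level behind the geometries: the barrier in electronic energy above the separated molecules at B3LYP-D3(BJ)/def2-SVP in the gas phase for the methyl member, 7.9 kcal/mol, is higher than that for the acetoxy member, 5.7 kcal/mol.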